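Exam question: how high is the barrier of this step, and what does that number depend on?

In the step `CCC[S:6][O:2][CH2:5][C:4]#[C:3]c1ccccc1>>CCC[S@:6](=[O:2])[C:3](c1ccccc1)=[C:4]=[CH2:5]`, a propyl group sits on S6, O2 joins S6 to the methylene carbon C5, C5 is bonded to the alkyne carbon C4, and the other alkyne carbon C3 bears the phenyl ring. As drawn, from left to right, this step is a [2,3]-sigmatropic rearrangement of a propargylic sulfenate to an allenyl sulfoxide. C3-S6 forms and C5-O2 breaks. C4-C5 rises to a double bond, O2-S6 rises to a double bond, and C3-C4 drops from a triple to a double bond. The reacting atoms S6, O2, C5, C4 and C3 form a ring of five atoms at the transition state.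

The forecaster reasoned that a soft, polarizable sulfur and a good oxygen leaving group would favour the shift. It thought that the phenyl ring on C3 would lower both the transition state and the product. The forecaster argued that the strong sulfinyl bond gained would outweigh the weak sulfur-oxygen single bond lost. It expected the allene to offset part of that gain. The forecaster guessed a figure for the barrier and a figure for the reaction energy, and it expected the step to release energy.

For the numbers, barriers are counted from the reactant at its lowest located minimum; unless something else is named they are given in electronic energy, in the gas phase, at ωB97M-V/def2-TZVP//B3LYP-D3(BJ)/def2-SVP. The calculation arrives at a barrier of 23.0 kcal/mol in electronic energy above the reactant at its lowest located minimum at ωB97M-V/def2-TZVP//B3LYP-D3(BJ)/def2-SVP in the gas phase. The blind forecast of 20.0 kcal/mol for the barrier in electronic energy above the reactant at its lowest located minimum at ωB97M-V/def2-TZVP//B3LYP-D3(BJ)/def2-SVP in the gas phase came out 3.0 kcal/mol too low.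

The next question is what the kind of energy does to this number. The zero-point correction leads to a barrier of 21.3 kcal/mol in electronic energy with zero-point energy above the reactant at its lowest located minimum at ωB97M-V/def2-TZVP//B3LYP-D3(BJ)/def2-SVP in the gas phase. Enthalpy brings a barrier of 21.0 kcal/mol in enthalpy above the reactant at its lowest located minimum at ωB97M-V/def2-TZVP//B3LYP-D3(BJ)/def2-SVP in the gas phase.

The free energy of activation is the difference in Gibbs free energy between the saddle point and the reactant, the quantity that enters the rate constant. The harmonic treatment yields a barrier of 23.3 kcal/mol in free energy (harmonic, 1 atm) above the reactant at its lowest located minimum at ωB97M-V/def2-TZVP//B3LYP-D3(BJ)/def2-SVP in the gas phase. The molar standard state comes with a barrier of 23.3 kcal/mol in free energy (harmonic, 1 M) above the reactant at its lowest located minimum at ωB97M-V/def2-TZVP//B3LYP-D3(BJ)/def2-SVP in the gas phase. Treating the low modes after Grimme provides a barrier of 22.2 kcal/mol in free energy (low modes after Grimme, 1 atm) above the reactant at its lowest located minimum at ωB97M-V/def2-TZVP//B3LYP-D3(BJ)/def2-SVP in the gas phase. That treatment on the molar standard state gives a barrier of 22.2 kcal/mol in free energy (low modes after Grimme, 1 M) above the reactant at its lowest located minimum at ωB97M-V/def2-TZVP//B3LYP-D3(BJ)/def2-SVP in the gas phase.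

The count has a second starting point, which yields a barrier of 23.0 kcal/mol in electronic energy above the minimum at the reactant end of the path at ωB97M-V/def2-TZVP//B3LYP-D3(BJ)/def2-SVP in the gas phase.

Now to where the step leads. The path has a reaction energy in electronic energy between the minima at the two ends of the path at B3LYP-D3(BJ)/def2-SVP in the gas phase that comes to 7.9 kcal/mol. The step shows a reaction energy in electronic energy between the minima at the two ends of the path at ωB97M-V/def2-TZVP//B3LYP-D3(BJ)/def2-SVP in the gas phase that comes to -1.3 kcal/mol. The molecules have a reaction energy in electronic energy between the separate, relaxed molecules of the two sides at ωB97M-V/def2-TZVP//B3LYP-D3(BJ)/def2-SVP in the gas phase that comes to -1.8 kcal/mol. The blind forecast of -14.0 kcal/mol for the reaction energy in electronic energy between the separate, relaxed molecules of the two sides at ωB97M-V/def2-TZVP//B3LYP-D3(BJ)/def2-SVP in the gas phase came out 12.2 kcal/mol too low.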